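`N#CC[N:3]=[N+:5]=[N-:9].C/[CH:8]=[CH:7]/C>>C[C@H:8]1[N:3](CC#N)[N:5]=[N:9][C@@H:7]1C`

`N#CC[N:3]=[N+:5]=[N-:9].C/[CH:8]=[CH:7]/CO>>C[C@@H:8]1[N:3](CC#N)[N:5]=[N:9][C@H:7]1CO`

Taken from left to right as drawn, the one reaction is a 1,3-dipolar cycloaddition of an azide to an alkene and so is the other.

Both reactions start from the same azide, with N3, N5 and N9 in a row and a cyanomethyl group on N3, and both partners are alkenes with a double bond between C8 and C7 and a methyl group on C8. On the left-hand side of each reaction stand these two separate molecules. On the right-hand side of each stands one molecule, a ring of five atoms made up of N3, N5, N9, C7 and C8, and every atom of the left-hand side is found in it. The bond changes are the same in both members. N3-C8 is a new bond and N9-C7 is a new bond, and these two close the ring. C8-C7 drops to a single bond, and N3-N5 drops to a single bond; no pair of atoms bonded on the left is parted on the right. The one group that is changed is the group on C7: a methyl group in the methyl member, a hydroxymethyl group in the hydroxymethyl member. On the left-hand side this group sits directly on the alkene carbon C7, an atom whose bonds change. On the right-hand side it sits on the same atom, now a ring carbon bonded to N9 and C8.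

Lower means more negative or less positive, and a lower member is named only where the two differ by more than 1.0 kcal/mol; neither the level nor the medium changes: each number is a reaction energy at B3LYP-D3(BJ)/def2-SVP in the gas phase; reactants and products keep the structures optimised at B3LYP-D3(BJ)/def2-SVP, where their harmonic frequencies are computed as well; both reaction energies are defined alike: the difference between the separate, relaxed molecules of the two sides, with the left-hand side subtracted; zero-point correction means adding, for each molecule, the energy that its harmonic vibrations keep at absolute zero.

In electronic energy the methyl member shows a reaction energy of -32.5 kcal/mol, the hydroxymethyl member one of -35.0 kcal/mol; the difference comes to 2.5 kcal/mol, and the lower value belongs to the hydroxymethyl member.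

Taken in the zero-point-corrected energy, the reaction energy is -28.1 kcal/mol in the methyl member's case and -30.6 kcal/mol in the hydroxymethyl member's; the two differ by 2.5 kcal/mol, with the hydroxymethyl member the lower.

The difference, the hydroxymethyl member's reaction energy less the methyl member's, is what a formal exchange would cost or give: the hydroxymethyl member's reaction forwards together with the methyl member's backwards.

On going from electronic energy to the zero-point-corrected energy the reaction energy of the methyl member shifts by +4.4 kcal/mol, the one of the hydroxymethyl member by +4.4 kcal/mol: the difference stays at -2.5 kcal/mol, the same to the tenth.

Within the class (490 counted pairs from 505 reactions), the median shift of a reaction energy is 4.1 kcal/mol in size, the median change of a difference 0.2 kcal/mol; eight in ten differences change by 0.4 kcal/mol or less; for the 350 pairs that can be ranked in electronic energy, the ranking in the zero-point-corrected energy is the same in 336, reversed in none and too close to call in 14; that count includes this pair.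

In the case of one more pair from this class, no correction is applied: the difference in electronic energy is taken over in the zero-point-corrected energy, and eight times out of ten that misses by 0.4 kcal/mol or less; the lower member stays the lower in 336 of 350 pairs that can be ranked; the 0.2 kcal/mol of a difference compares with 4.1 kcal/mol for a reaction energy on its own: at least double; what is measured is the change of the kind of energy, not the error of the harmonic treatment.

In this pair the difference is the same to the tenth at both settings, within the rule's 0.4 kcal/mol; in electronic energy as in the zero-point-corrected energy, the lower reaction energy belongs to the hydroxymethyl member.

How often such an estimate holds was counted on some computed cases of the class; for further cases it may hold less often.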